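The bonds to be made and broken, label by label, stand in this drawing: `O[CH2:4][C@H:8]1C[C@H:1]1[OH:7]>>[H][H].O/[CH:4]=[CH:8]/C[CH:1]=[O:7]`. A class here gathers steps in which the same bonds change; in this step a hydrogen-hydrogen bond forms, a carbon-carbon bond breaks, a carbon-hydrogen bond breaks, a hydrogen-oxygen bond breaks, a carbon-carbon single bond becomes a double bond and a carbon-oxygen single bond becomes a double bond; its fellow members are steps that start from one molecule, from two public data sets, recomputed here. In the steps of one class the same bonds change and the same ones share an atom; the members have at most 8 non-hydrogen atoms.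

The reactant, `O[CH2:4][C@H:8]1C[C@H:1]1[OH:7]`, is a cyclopropane with a group on each of two neighbouring ring carbons. Its three-membered ring is made up of C1, C8 and one unlabelled methylene carbon. C1 bears a hydrogen and the hydroxyl oxygen O7, whose hydrogen is H7. C8 bears a hydrogen and the side-chain carbon C4. C4 carries H4, another hydrogen and an unlabelled hydroxyl group. C1 and C8 are both drawn with defined stereochemistry. One molecule goes in and two come out.

H4 sits on C4 and H7 sits on O7. H4-H7 forms, and the pair leaves as a hydrogen molecule, `[H][H]`. C4-H4 breaks and O7-H7 breaks. C8-C1, the ring bond between the two substituted carbons, breaks too, and the ring opens. C4-C8 rises to a double bond, and C1-O7 rises to a double bond. At the saddle point the reacting atoms H4, C4, C8, C1, O7 and H7 form a ring of six atoms. The organic product, `[O:7]=[CH:1]C/[CH:8]=[CH:4]/O`, is an open chain of four carbons, with an aldehyde at C1 and an enol at C4, which now bears the hydroxyl group and one hydrogen.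

On geometries from B3LYP-D3(BJ)/def2-SVP throughout: electronic energies in the gas phase, with barriers from the minimum at the reactant end of the path. From B3LYP/def2-SVP to B3LYP-D3(BJ)/def2-SVP this step's barrier goes from 52.7 kcal/mol to 51.5 kcal/mol: by -1.2 kcal/mol. The class's own record, 42 steps computed alike: a median move of -1.5 kcal/mol, eight of ten from -1.9 kcal/mol to -1.1 kcal/mol: this step lies inside that span. Take the barrier at B3LYP/def2-SVP of a next step computed alike and add the median of its class; the barrier at B3LYP-D3(BJ)/def2-SVP should lie within 0.4 kcal/mol of that: the sum lay that near in eight of ten or more of the steps counted. This step's own two misses: 1.2 kcal/mol with nothing added, 0.3 kcal/mol with the median added (51.2 kcal/mol against 51.5 kcal/mol); the second is within the allowance. This step belongs to the 42 steps counted. With the geometries unchanged, a better level, ωB97M-V/def2-TZVP, gives this step a barrier of 60.6 kcal/mol.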